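`[H]/[O+:3]=[C-:5]/[CH2:4][OH:7].O[C:1](O)=[O:2]`

At first sight the forecaster pictured C5 as a carbene-type carbon bearing a hydroxyl group and a hydroxymethyl group. The step joins two molecules: partner A is `[H]/[O+:3]=[C-:5]/[CH2:4][OH:7]`, which bears O3, C4, C5 and O7, and partner B is `[O:2]=[C:1](O)O`, which bears C1 and O2. In partner A, C5 is bonded to O3 and to C4, and C4 carries the hydroxyl oxygen O7; as drawn, O3 has a formal positive charge and C5 a formal negative one. In partner B, C1 carries two hydroxyl groups and a double bond to O2. Two bonds must form, C5-O2 and C1-O7, and one must break, C4-O7. Meanwhile C5-O3 drops to a single bond, C5-C4 rises to a double bond, and C1-O2 drops to a single bond. In the product, C1 is bonded to four oxygens, and O2 links C1 to C5.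

The forecaster reasoned that turning the carbene carbon into a closed-shell alkene would be strongly favourable. It expected the new carbon-oxygen bond at C1 to help as well. Against this, the forecaster argued that cleavage at C4 should be costly, because hydroxide would be a poor leaving group. The cyclic arrangement of O2, C1, O7, C4 and C5 was expected to impose imperfect orbital alignment. The forecaster pictured the carbene lone pair pushing out the hydroxyl as a carbonyl lone pair added to the empty carbene orbital. That push-pull character should keep the barrier in check, in the forecaster's view. For the shuttling oxygen, the forecaster expected a transfer about midway. It expected the forming C1-O7 bond to be somewhat longer than the breaking C4-O7 bond, since the carbonyl carbon would face a rather weak nucleophile and C4-O7 would be only partly cleaved. The forecaster concluded that the transition state would be central.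

In the calculation, the path runs in one stage. Five of the six labelled atoms form a ring at its transition state, and a bond that changes lies outside that ring. Take the breaking bond. The path opens with C4-O7 at 1.41 Å at the reactant end of the path, and the optimised saddle point has C4-O7 at 1.66 Å at the transition state. The forecast of 1.85 Å for C4-O7 came out 0.19 Å too long. The new bond at O7 ends as C1-O7 at 1.38 Å at the product end of the path, and the saddle point has C1-O7 at 1.80 Å at the transition state. The forecast of 2.00 Å for C1-O7 came out 0.20 Å too long. The remaining forming bond shows C5-O2 at 1.58 Å, and the path closes with C5-O2 at 1.37 Å at the product end of the path.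

Lengths give one view of the saddle point, and electron counts give another. Here by bond order is meant the Wiberg bond order in the IAO basis, by charge the IAO charge, at B3LYP-D3(BJ)/def2-SVP. The three bonds that form and break carry a C5-O2 bond order of 0.70 at the transition state, a C1-O7 bond order of 0.46 and a C4-O7 bond order of 0.63. The three bonds that change order carry a C5-C4 bond order of 1.27, a C5-O3 bond order of 1.04 and a C1-O2 bond order of 1.22. C5-O2 has made 70% of its change in bond order, and C1-O7 has made 46% of its change in bond order. C4-O7 has made 36% of its change in bond order. On average the three forming and breaking bonds stand at 51% of their change in bond order. The blind forecast that the transition state would be central holds: this is a central transition state. The computed structure has a synchronicity of 0.81 at the transition state. Along the path C1-O7 lags behind C5-O2.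

Now the frontier orbitals. Partner A has the HOMO of partner A at -6.0 eV at B3LYP-D3(BJ)/def2-SVP and the LUMO of partner A at -1.2 eV at B3LYP-D3(BJ)/def2-SVP. Partner B has the HOMO of partner B at -8.2 eV at B3LYP-D3(BJ)/def2-SVP and the LUMO of partner B at 0.8 eV at B3LYP-D3(BJ)/def2-SVP. The gap from the HOMO of partner A to the LUMO of partner B at B3LYP-D3(BJ)/def2-SVP, 6.8 eV, and the gap from the HOMO of partner B to the LUMO of partner A at B3LYP-D3(BJ)/def2-SVP, 7.0 eV, are about the same. As for the electrons themselves, partner A has taken up 0.13 e of charge at the transition state.

The energies come next, and energies are given in electronic energy at ωB97M-V/def2-TZVP//B3LYP-D3(BJ)/def2-SVP in the gas phase, unless something else is named, and a barrier is counted from the complex of the two partners. The cost of reaching the saddle point divides into distortion and interaction. The 27.9 kcal/mol of electronic energy to distort partner A, the 28.2 kcal/mol of electronic energy to distort partner B and the electronic interaction energy of -24.8 kcal/mol between them add up to the barrier of 31.3 kcal/mol in electronic energy above the separated molecules at B3LYP-D3(BJ)/def2-SVP in the gas phase. Beside that stands a 37.6 kcal/mol barrier in electronic energy above the complex of the two partners at B3LYP-D3(BJ)/def2-SVP in the gas phase. One caution: in a basis of this size each partner borrows the other's basis functions once the two are close, which lowers the complex and the transition state by a few kcal/mol against the separated molecules (basis-set superposition). Across the whole step the calculation has a reaction energy in electronic energy between the minima at the two ends of the path at ωB97M-V/def2-TZVP//B3LYP-D3(BJ)/def2-SVP in the gas phase that comes to -41.0 kcal/mol. Now the climb from the complex once more. One value is a 38.4 kcal/mol barrier in electronic energy above the complex of the two partners at M06-2X/def2-TZVP//B3LYP-D3(BJ)/def2-SVP in the gas phase. The reference value is a 37.8 kcal/mol barrier in electronic energy above the complex of the two partners at ωB97M-V/def2-TZVP//B3LYP-D3(BJ)/def2-SVP in the gas phase. The blind forecast of 22.0 kcal/mol for the barrier in electronic energy above the complex of the two partners at ωB97M-V/def2-TZVP//B3LYP-D3(BJ)/def2-SVP in the gas phase came out 15.8 kcal/mol too low.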